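A: One bond has to break in `CC[C@:7](C[Si](C)(C)C)([C:3](=[O:10])[O-:1])[N+:2](=[O:8])[O-:5]>>CC[C:7](C[Si](C)(C)C)=[N+:2]([O-:8])[O-:5].[C:3](=[O:10])=[O:1]`: C3-C7, and the drawing forms none. O1-C3 rises to a double bond, C7-N2 rises to a double bond, and N2-O8 drops to a single bond.

B: What does C7 carry?

A: An ethyl group, a methylene end bearing the trimethylsilyl group, N2, and the carboxylate carbon C3.

B: So C3 leaves with O1 and O10 as carbon dioxide. What name does the step carry?

A: The step drawn here, read from left to right, is a loss of carbon dioxide from a nitroacetate anion.

B: How high is the saddle point, then, and which of its numbers is "the barrier"? Does the answer alter with the kind of energy, and with the starting point of the count?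

A: Take the convention first: unless something else is named, barriers are counted from the reactant at its lowest located minimum and given in electronic energy, in a conductor-like polarizable continuum model of water, at ωB97M-V/def2-TZVP//B3LYP-D3(BJ)/ma-def2-SVP (with p functions on hydrogen); the geometries were optimised in that medium too.

B: Then the bare number?

A: The step faces a 19.8 kcal/mol barrier in electronic energy above the reactant at its lowest located minimum at ωB97M-V/def2-TZVP//B3LYP-D3(BJ)/ma-def2-SVP (with p functions on hydrogen) in a conductor-like polarizable continuum model of water.

B: And the next term?

A: The step then shows a 17.9 kcal/mol barrier in electronic energy with zero-point energy above the reactant at its lowest located minimum at ωB97M-V/def2-TZVP//B3LYP-D3(BJ)/ma-def2-SVP (with p functions on hydrogen) in a conductor-like polarizable continuum model of water.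

B: And enthalpy?

A: Here the calculation has an 18.2 kcal/mol barrier in enthalpy above the reactant at its lowest located minimum at ωB97M-V/def2-TZVP//B3LYP-D3(BJ)/ma-def2-SVP (with p functions on hydrogen) in a conductor-like polarizable continuum model of water.

B: And the kind after that?

A: The step shows a 16.5 kcal/mol barrier in free energy (harmonic, 1 atm) above the reactant at its lowest located minimum at ωB97M-V/def2-TZVP//B3LYP-D3(BJ)/ma-def2-SVP (with p functions on hydrogen) in a conductor-like polarizable continuum model of water.

B: What of the low modes?

A: Their treatment brings a 17.0 kcal/mol barrier in free energy (low modes after Grimme, 1 atm) above the reactant at its lowest located minimum at ωB97M-V/def2-TZVP//B3LYP-D3(BJ)/ma-def2-SVP (with p functions on hydrogen) in a conductor-like polarizable continuum model of water.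

B: One thing remains in a free energy: the standard state. What is it?

A: The standard state fixes the concentration or pressure to which each dissolved species in a free energy is referred.

B: Change it, then.

A: We now have a 16.5 kcal/mol barrier in free energy (harmonic, 1 M) above the reactant at its lowest located minimum at ωB97M-V/def2-TZVP//B3LYP-D3(BJ)/ma-def2-SVP (with p functions on hydrogen) in a conductor-like polarizable continuum model of water and a 17.0 kcal/mol barrier in free energy (low modes after Grimme, 1 M) above the reactant at its lowest located minimum at ωB97M-V/def2-TZVP//B3LYP-D3(BJ)/ma-def2-SVP (with p functions on hydrogen) in a conductor-like polarizable continuum model of water.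

B: Is there a second starting point for the count?

A: The path offers one, with a 16.7 kcal/mol barrier in electronic energy above the minimum at the reactant end of the path at ωB97M-V/def2-TZVP//B3LYP-D3(BJ)/ma-def2-SVP (with p functions on hydrogen) in a conductor-like polarizable continuum model of water.

B: Where does the step lead?

A: The path ends with a reaction energy that comes to 6.0 kcal/mol in electronic energy between the minima at the two ends of the path at B3LYP-D3(BJ)/ma-def2-SVP (with p functions on hydrogen) in a conductor-like polarizable continuum model of water.

B: It also carries a reaction energy that comes to 8.3 kcal/mol in electronic energy between the minima at the two ends of the path at ωB97M-V/def2-TZVP//B3LYP-D3(BJ)/ma-def2-SVP (with p functions on hydrogen) in a conductor-like polarizable continuum model of water.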